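Across `C[N@@+:3](CC#N)([CH2:6][C:2]#[CH:4])[O-:9]>>C[N:3](CC#N)[O:9][CH:4]=[C:2]=[CH2:6]` one bond has to be made and one has to be broken: C4-O9 forms and C6-N3 breaks.

The step drawn here, read from left to right, is a [2,3] shift of propargylamine N-oxides to O-allenyl hydroxylamines.

What can be read off the drawing? N3 starts with a formal positive charge and O9 with a formal negative charge, and the product carries neither. O9 stays on N3 and gains a bond to C4, the terminal carbon of the alkyne. In the same step C2-C6 rises to a double bond and C4-C2 drops to a double bond, and an allenyl group stands at O9.

At which level were the structures found? The saddle point and the minima on both sides were optimised at B3LYP-D3(BJ)/def2-SVP, and every other level named below is a single point on those geometries.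

How high is the barrier at that level, and how much energy does the step release? Barriers are counted from the reactant at its lowest located minimum; unless something else is named they are given in electronic energy, in the gas phase, at B3LYP-D3(BJ)/def2-SVP. The calculation finds a 13.8 kcal/mol barrier in electronic energy above the reactant at its lowest located minimum at B3LYP-D3(BJ)/def2-SVP in the gas phase. For the whole step it places a reaction energy in electronic energy between the separate, relaxed molecules of the two sides at B3LYP-D3(BJ)/def2-SVP in the gas phase that comes to -23.4 kcal/mol.

What does B3LYP/def2-SVP, that level stripped of its dispersion term, give? This single point carries a 13.8 kcal/mol barrier in electronic energy above the reactant at its lowest located minimum at B3LYP/def2-SVP//B3LYP-D3(BJ)/def2-SVP in the gas phase. The step as a whole comes with a reaction energy in electronic energy between the separate, relaxed molecules of the two sides at B3LYP/def2-SVP//B3LYP-D3(BJ)/def2-SVP in the gas phase that comes to -26.3 kcal/mol. At B3LYP-D3(BJ)/def2-SVP, in electronic energy, the D3(BJ) dispersion term moves the barrier, counted from the reactant at its lowest located minimum, by 0.0 kcal/mol, which counts as about the same.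

A second functional on the same basis set comes next: what does PBE0-D3(BJ)/def2-SVP give? Here the saddle point stands at a 16.4 kcal/mol barrier in electronic energy above the reactant at its lowest located minimum at PBE0-D3(BJ)/def2-SVP//B3LYP-D3(BJ)/def2-SVP in the gas phase. For the two sides there is a reaction energy in electronic energy between the separate, relaxed molecules of the two sides at PBE0-D3(BJ)/def2-SVP//B3LYP-D3(BJ)/def2-SVP in the gas phase that comes to -23.3 kcal/mol. In electronic energy in the gas phase, the change from B3LYP-D3(BJ)/def2-SVP to PBE0-D3(BJ)/def2-SVP//B3LYP-D3(BJ)/def2-SVP raises the barrier, counted from the reactant at its lowest located minimum, by 2.6 kcal/mol.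

And M06-2X/6-31G(d)? This single point yields a 22.9 kcal/mol barrier in electronic energy above the reactant at its lowest located minimum at M06-2X/6-31G(d)//B3LYP-D3(BJ)/def2-SVP in the gas phase. The step then carries a reaction energy in electronic energy between the separate, relaxed molecules of the two sides at M06-2X/6-31G(d)//B3LYP-D3(BJ)/def2-SVP in the gas phase that comes to -20.6 kcal/mol. In electronic energy in the gas phase, the change from B3LYP-D3(BJ)/def2-SVP to M06-2X/6-31G(d)//B3LYP-D3(BJ)/def2-SVP raises the barrier, counted from the reactant at its lowest located minimum, by 9.1 kcal/mol.

The same functional with another basis set is the next question: what does M06-2X/def2-TZVP give? The computed saddle point stands at a 24.9 kcal/mol barrier in electronic energy above the reactant at its lowest located minimum at M06-2X/def2-TZVP//B3LYP-D3(BJ)/def2-SVP in the gas phase. The two sides come with a reaction energy in electronic energy between the separate, relaxed molecules of the two sides at M06-2X/def2-TZVP//B3LYP-D3(BJ)/def2-SVP in the gas phase that comes to -16.8 kcal/mol. In electronic energy in the gas phase, the change from B3LYP-D3(BJ)/def2-SVP to M06-2X/def2-TZVP//B3LYP-D3(BJ)/def2-SVP raises the barrier, counted from the reactant at its lowest located minimum, by 11.1 kcal/mol.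

One level remains, ωB97X-D/6-311+G(d,p): what are its numbers for this step? The saddle point has a 21.8 kcal/mol barrier in electronic energy above the reactant at its lowest located minimum at ωB97X-D/6-311+G(d,p)//B3LYP-D3(BJ)/def2-SVP in the gas phase. The whole step has a reaction energy in electronic energy between the separate, relaxed molecules of the two sides at ωB97X-D/6-311+G(d,p)//B3LYP-D3(BJ)/def2-SVP in the gas phase that comes to -17.1 kcal/mol. In electronic energy in the gas phase, the change from B3LYP-D3(BJ)/def2-SVP to ωB97X-D/6-311+G(d,p)//B3LYP-D3(BJ)/def2-SVP raises the barrier, counted from the reactant at its lowest located minimum, by 8.0 kcal/mol.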